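`CO[c:3]1oc(=O)[cH:7][cH:9][cH:6]1.FC(F)(F)[C:4]#[CH:1]>>CO[C@:3]12OC(=O)[C@H:7]([CH:9]=[CH:6]1)[CH:1]=[C:4]2C(F)(F)F`

`O=c1o[c:3](C(F)(F)F)[cH:6][cH:9][cH:7]1.FC(F)(F)[C:4]#[CH:1]>>O=C1O[C@@:3]2(C(F)(F)F)[CH:6]=[CH:9][C@@H:7]1[CH:1]=[C:4]2C(F)(F)F`

One class holds both reactions shown: taken from left to right as drawn, either one is a Diels-Alder reaction of a 2-pyrone with an alkyne.

The single change between the two reactions is the group on C3 of the pyrone: a methoxy group in the methoxy member, a trifluoromethyl group in the trifluoromethyl member. The left-hand side of each reaction holds two molecules, the pyrone and the same terminal alkyne, which has a trifluoromethyl group on C4 and a hydrogen on C1. The pyrone is a six-membered ring of one oxygen and five carbons, one of them a carbonyl carbon. In this ring C3 is bonded to the ring oxygen and to C6, and C7 to the carbonyl carbon and to C9. The right-hand side of each reaction holds one bicyclic molecule. Two new bonds stand there, C7-C1 and C3-C4, and no bond is gone outright. C6-C3 and C7-C9 drop to single bonds, C9-C6 rises to a double bond, and the triple bond C1-C4 is a double bond on the right-hand side. C3 and C7 are now the two atoms shared by the rings, linked through three bridges: the ring oxygen and the carbonyl carbon, C6 and C9, and C4 and C1. The changed group stands directly on C3, an atom whose bonds change. On the left-hand side C3 bears the group, the ring oxygen and C6; on the right-hand side C4 is its further neighbour.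

At neither level is a structure relaxed again: reactants and products stand as optimised at B3LYP-D3(BJ)/def2-SVP; lower means further towards the negative; at 1.0 kcal/mol or less apart, two reaction energies are too close to call; either member's reaction energy is a difference between the separate, relaxed molecules of the two sides: right-hand side less left-hand side; the reaction energies compared are electronic ones, for the gas phase.

At B3LYP/def2-SVP the methoxy member shows a reaction energy of -28.0 kcal/mol, the trifluoromethyl member one of -32.4 kcal/mol: the trifluoromethyl member is lower in reaction energy by 4.4 kcal/mol.

The methoxy member has a reaction energy of -36.7 kcal/mol at B3LYP-D3(BJ)/def2-SVP, the trifluoromethyl member one of -41.6 kcal/mol: the trifluoromethyl member is lower in reaction energy by 4.9 kcal/mol.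

Run the trifluoromethyl member's reaction forwards and the methoxy member's backwards, on paper: the energy of that exchange is the trifluoromethyl member's reaction energy less the methoxy member's.

On going from B3LYP/def2-SVP to B3LYP-D3(BJ)/def2-SVP the reaction energy of the methoxy member shifts by -8.7 kcal/mol, the one of the trifluoromethyl member by -9.2 kcal/mol; that takes the difference from -4.4 kcal/mol to -4.9 kcal/mol: a change of 0.5 kcal/mol.

In this class, where 533 pairs of 315 reactions are counted, a reaction energy shifts by 8.9 kcal/mol in the median, a difference by 1.1 kcal/mol (sizes only); eight in ten differences change by 2.3 kcal/mol at most; of 419 pairs with a lower member at B3LYP/def2-SVP, that member is still the lower at B3LYP-D3(BJ)/def2-SVP in 364, the other one in 4, and the call is too close in 51; this pair was itself counted.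

If the pair is a new one of this class, take the difference at B3LYP-D3(BJ)/def2-SVP to be its value at B3LYP/def2-SVP: within 2.3 kcal/mol of that value eight times out of ten; the lower member stays the lower in 364 of 419 pairs that can be ranked; single reaction energies are shifted at least twice as much, 8.9 kcal/mol against 1.1 kcal/mol in the median; whether either level is right in itself, these counts do not say.

Carried over unchanged, this pair's difference would be off by 0.5 kcal/mol, within the 2.3 kcal/mol allowed; the trifluoromethyl member stays the lower member, at B3LYP/def2-SVP and at B3LYP-D3(BJ)/def2-SVP.

How often such an estimate holds was counted on some computed cases of the class; for further cases it may hold less often.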